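In `COC(=O)c1ccc([C:9]2=[C:3](C)[CH2:7]O[CH2:4]2)cc1>>COC(=O)c1ccc(-[c:9]2[c:3](C)[cH:7]o[cH:4]2)cc1.[H][H]` the bonds to make and break are easy to list: H7-H4 forms, H7-C7 breaks and C4-H4 breaks. I read this the way I read any scheme, starting with the left-hand side.

The starting material is `COC(=O)c1ccc([C:9]2=[C:3](C)[CH2:7]O[CH2:4]2)cc1`, a dihydrofuran. Its five-membered ring holds one oxygen and four carbons: C9, C3, C7 and C4. C9 and C3 share the double bond. C9 carries the benzene ring, and the methyl ester group stands para to that link. C3 carries a methyl group. C7 and C4 are the two methylene carbons, and each is bonded to the ring oxygen. C7 and C4 share no bond; the oxygen links them. H7 sits on C7 and H4 sits on C4, and each of these carbons keeps its other hydrogen.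

On the right-hand side stand the furan `COC(=O)c1ccc(-c2cocc2C)cc1` and a molecule of hydrogen, `[H][H]`. The scheme has no reagent, base or metal, and the two hydrogens leave the ring as one molecule.

The carbon skeleton has to reshuffle its double bond as well. C7-C3 rises to a double bond. C9-C4 rises to a double bond. C3-C9 drops to a single bond. The ring keeps its five atoms, and the ester, the methyl group and the benzene ring stay on the carbons that carried them. One double bond in the ring on the left becomes two in the ring on the right.

What does it cost to take H7 and H4 off the ring as one molecule?

No structure was relaxed in a solvent: each number there rests on single points at the gas-phase geometries and is set against the gas phase; energies are electronic, at B3LYP-D3(BJ)/def2-SVP, the barrier counted from the minimum at the reactant end of the path; 0.5 kcal/mol or less counts as about the same.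

For this step the calculation finds a barrier of 51.0 kcal/mol in the gas phase.

In acetonitrile the conductor-like model raises the barrier by 0.3 kcal/mol and SMD raises it by 0.3 kcal/mol: both count as about the same as in the gas phase.

In toluene the conductor-like model raises the barrier by 0.2 kcal/mol and SMD raises it by 0.4 kcal/mol: both count as about the same as in the gas phase.

Between the two solvents in the conductor-like model the barrier differs by 0.1 kcal/mol, which counts as about the same.

By charge is meant the IAO charge.

The named atoms are C9, C3, C7 and C4 in the five-membered ring, with H7 on C7 and H4 on C4, and the bonds that change at them are H7-H4, H7-C7, C4-H4, C7-C3, C9-C4 and C3-C9.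

The named atoms bear 0.27 e less charge, whatever its sign, at the transition state than at the reactant end of the path.

Take 100 steps computed alike whose named atoms bear over 0.10 e less charge, signs aside, at the transition state: acetonitrile in the conductor-like model lowers the barrier in 31 of them, leaves it about the same in 35 and raises it in 34; this step is among the 35 with about the same barrier; in SMD acetonitrile leaves this step's barrier about the same.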